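A: Start with the drawing, `Fc1cccc([C:9]([CH2:4][O:5][CH:7]=[CH2:2])=[CH2:3])c1`. O5 links two pieces: on one side the vinyl group C7 and C2, on the other the methylene C4. C4 hangs on C9, which bears the fluorophenyl ring and a double bond to the methylene C3. The fluorine sits meta on that ring, away from the reacting atoms.

B: And the product?

A: `Fc1cccc([C:9](=[CH2:4])[CH2:3][CH2:2][CH:7]=[O:5])c1`. C2-C3 forms and O5-C4 breaks. C7-O5 rises to a double bond, giving the aldehyde, and C4-C9 rises to a double bond. C2-C7 drops to a single bond, and C9-C3 drops to a single bond. The reacting atoms make a ring of six at the transition state, and the shape studied is the boat.

B: What would someone say who had only these drawings?

A: The forecaster reasoned that a boat should cost extra over a chair through eclipsing and weaker overlap between the termini. It therefore expected a barrier raised above what it assumed for a chair. The forecaster thought the aryl group on C9 would stabilise the allyl fragment (probably a mistake, since an aryl group on the middle carbon does little for an allyl radical or cation), so that the carbon-oxygen bond should stretch ahead of the carbon-carbon closure. It expected the boat to keep the termini apart, which it thought would reinforce that sequence. The forecaster judged the saddle point to be central, since it pictured the carbon-oxygen bond as already substantially broken there. It expected a single saddle with no intermediate, hence a path in one stage.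

B: Then walk the path. Conventions, please.

A: On energies, what follows is electronic energy at B3LYP-D3(BJ)/def2-SVP in the gas phase wherever nothing else is named, with each barrier counted from the minimum at the reactant end of the path. On the bonding measures, by bond order is meant the Wiberg bond order in the IAO basis, by charge the IAO charge.

B: Where do the two termini and the ether bond stand near the start of the stretch?

A: Look at C2 facing C3 and at O5 still tied to C4: 4% into the stretch of the path in which the bonds change, the electronic energy at B3LYP-D3(BJ)/def2-SVP in the gas phase stands at 14.9 kcal/mol above the minimum at the reactant end of the path; C2-C3 is 2.70 Å long (bond order 0.04), O5-C4 is 1.49 Å long (0.87).

B: Next the top. Where does it lie?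

A: In the calculation the transition state comes at 42% of the stretch of the path in which the bonds change. On its location: the blind forecast that the transition state would be central holds: judged by how far the bond changes have come, the transition state is central.

B: How do the two bonds compare there?

A: By the computed bond orders, O5-C4 is further along than C2-C3 at the transition state. The midpoints of both changes are also available: O5-C4 is half changed at 38% of the stretch of the path in which the bonds change, and C2-C3 is half changed at 55% of that stretch.

B: Does that decide the sequence?

A: The blind forecast that O5-C4 would change before C2-C3 along the path has the numbers leaning in its favour: they put O5-C4 ahead, though not by enough on every measure for a firm call.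

B: How high is the top?

A: The path's own summit is a 29.3 kcal/mol barrier in electronic energy above the minimum at the reactant end of the path at B3LYP-D3(BJ)/def2-SVP in the gas phase. A single-point refinement on the same geometry yields a 34.6 kcal/mol barrier in electronic energy above the minimum at the reactant end of the path at ωB97M-V/def2-TZVP//B3LYP-D3(BJ)/def2-SVP in the gas phase.

B: And against the blind number?

A: For the height, the blind forecast of 34.0 kcal/mol for the barrier in electronic energy above the minimum at the reactant end of the path at B3LYP-D3(BJ)/def2-SVP in the gas phase lies 4.7 kcal/mol over the calculated value.

B: Any pause on the way?

A: Regarding the profile's form, the blind forecast that the path would run in one stage holds: along the path the bonds change in one stage.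

B: Finish at the product end. What do the new carbon-carbon bond and the old ether contact look like?

A: Close to the end of the stretch the aldehyde chain is in place: 99% into the stretch of the path in which the bonds change, the electronic energy at B3LYP-D3(BJ)/def2-SVP in the gas phase stands at 0.3 kcal/mol below the minimum at the reactant end of the path; C2-C3 is 1.66 Å long (bond order 0.92), O5-C4 is 2.42 Å long (0.03).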